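Begin with what is drawn, and ask what it can tell before any energy is named. In `C[N+:1]([B-:9](F)(F)[CH2:5][C:4](c1cccc(C#N)c1)=[CH2:3])=[CH2:8]`, N1 and B9 are bonded to each other. N1 also carries a methyl group and the methylene C8. B9 also carries two fluorines and the methylene C5. C5 is bonded to C4, and C4 carries the methylene end C3 and the 3-cyanophenyl group. The reaction as drawn is `C[N+:1]([B-:9](F)(F)[CH2:5][C:4](c1cccc(C#N)c1)=[CH2:3])=[CH2:8]>>C[N:1]([B:9](F)F)[CH2:8][CH2:3][C:4](c1cccc(C#N)c1)=[CH2:5]`: C3-C8 forms and C5-B9 breaks, C4-C5 rises to a double bond, and C3-C4 and N1-C8 each drop to a single bond.

The second member, `[CH2:3]=[C:4]([CH2:5][B-:9](F)(F)[N+:1](=[CH2:8])C)c1ccccc1`, has a phenyl group on C4 in place of the 3-cyanophenyl group, and nothing else differs. Where, then, does the change sit? C4 is an end of neither the forming nor the breaking bond, yet it is bonded to C3 and to C5, so the varied group stands next to both of them. The cyano group itself stands further off, on the ring of that group. Three things are open. What does the change do to the barrier? What does it do at C3-C8 and at C5-B9? Where does the step end?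

A barrier needs a convention before it can be read: here the level is ωB97M-V/def2-TZVP//B3LYP-D3(BJ)/def2-SVP in the gas phase, energies are told in electronic energy and a barrier is measured from the reactant at its lowest located minimum, save where something else is named. Between the two members, from the 3-cyanophenyl member to the phenyl member the barrier in electronic energy above the reactant at its lowest located minimum at ωB97M-V/def2-TZVP//B3LYP-D3(BJ)/def2-SVP in the gas phase goes down by 1.7 kcal/mol, from 18.0 kcal/mol to 16.3 kcal/mol.

A barrier alone leaves the saddle points unseen. In each member the reacting atoms form a ring of six atoms there, in a boat. For a closer look at the bonds, the bond orders are of Wiberg's kind, in the IAO basis, at B3LYP-D3(BJ)/def2-SVP. Take the forming bond C3-C8, whose atom C3 is one bond from C4: how far has it come in each member? Then C5-B9, whose atom C5 is just as close to C4: how far has it come? And how evenly do the two change? The two members are about the same in the mean share of their change in bond order that the two forming and breaking bonds have made, the share of its change in bond order that C3-C8 has made, the share of its change in bond order that C5-B9 has made and the synchronicity, all at the transition state. Where on the path does each saddle point stand? The transition state is central in both members.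

The step ends in `C=C(CCN(C)B(F)F)c1cccc(C#N)c1` for the first member and in `C=C(CCN(C)B(F)F)c1ccccc1` for the second. Do these end points set the members apart? The reaction energy in electronic energy between the reactant and the product, each at its lowest located minimum at ωB97M-V/def2-TZVP//B3LYP-D3(BJ)/def2-SVP in the gas phase for the 3-cyanophenyl member, -23.8 kcal/mol, and that for the phenyl member, -24.3 kcal/mol, are about the same.

One check remains for a sceptic: does the gap between the barriers stand at the geometry's own level too? The barrier in electronic energy above the reactant at its lowest located minimum at B3LYP-D3(BJ)/def2-SVP in the gas phase for the 3-cyanophenyl member, 13.6 kcal/mol, is higher than that for the phenyl member, 12.0 kcal/mol.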